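How high is the barrier of this step, when one saddle point seems to come with so many numbers?

Let us begin with the groups on the reacting atoms in `COC(=O)[N-:6][N+:9](C)=[CH2:4].FC(F)C[C:2]#[CH:1]>>COC(=O)[N:6]1[N:9](C)[CH2:4][C:2](CC(F)F)=[CH:1]1`. N9 bears a formal positive charge, a methyl group and the methylene end C4. N6, next to it, bears a formal negative charge and the ester group. In the other molecule, C1 of the triple bond holds a hydrogen, and C2 holds a side chain of one methylene and a difluoromethyl group. The bonds C4-C2 and N6-C1 form, C1-C2 drops to a double bond, and C4-N9 drops to a single bond. The product holds a five-membered ring with two adjacent nitrogens.

The step drawn here, read from left to right, is a 1,3-dipolar cycloaddition of an azomethine imine to an alkyne.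

The forecaster reasoned that the ester group would spread out the negative charge on N6. Some of that delocalization should be given up as the N6-C1 bond forms, and that should raise the barrier. The alkyne was expected to be a somewhat less willing partner. Its difluoromethyl group should activate it only mildly. The forecaster reasoned that two pi bonds would become two sigma bonds, and that the energy released should be tempered only by the lost delocalization of the dipole.

Now we can go through the kinds of energy one at a time. For what comes next, the level is ωB97M-V/def2-TZVP//B3LYP-D3(BJ)/def2-SVP in the gas phase, the energies are given in electronic energy and a barrier is counted from the separated molecules, unless something else is named. The bare electronic energy opens the series with a barrier of 6.3 kcal/mol in electronic energy above the separated molecules at ωB97M-V/def2-TZVP//B3LYP-D3(BJ)/def2-SVP in the gas phase. The blind forecast of 17.0 kcal/mol for the barrier in electronic energy above the separated molecules at ωB97M-V/def2-TZVP//B3LYP-D3(BJ)/def2-SVP in the gas phase was 10.7 kcal/mol too high.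

The next kind brings in the zero-point energy, and the saddle point then has a barrier of 7.6 kcal/mol in electronic energy with zero-point energy above the separated molecules at ωB97M-V/def2-TZVP//B3LYP-D3(BJ)/def2-SVP in the gas phase.

The enthalpy of activation is the difference in enthalpy between the saddle point and the separated molecules, the heat that must go in at constant pressure to reach the top. For this step the calculation arrives at a barrier of 7.2 kcal/mol in enthalpy above the separated molecules at ωB97M-V/def2-TZVP//B3LYP-D3(BJ)/def2-SVP in the gas phase. The barrier, counted from the separated molecules, moves by 0.9 kcal/mol when enthalpy takes the place of electronic energy at B3LYP-D3(BJ)/def2-SVP in the gas phase: the two values count as about the same.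

Free energy is the next kind, and it brings a barrier of 20.7 kcal/mol in free energy (harmonic, 1 atm) above the separated molecules at ωB97M-V/def2-TZVP//B3LYP-D3(BJ)/def2-SVP in the gas phase. The barrier, counted from the separated molecules, rises by 14.4 kcal/mol when free energy (harmonic, 1 atm) takes the place of electronic energy at B3LYP-D3(BJ)/def2-SVP in the gas phase.

Treating the low modes after Grimme leads to a barrier of 21.3 kcal/mol in free energy (low modes after Grimme, 1 atm) above the separated molecules at ωB97M-V/def2-TZVP//B3LYP-D3(BJ)/def2-SVP in the gas phase.

The standard state is the final thing to vary. With harmonic modes the saddle point then stands at a barrier of 18.8 kcal/mol in free energy (harmonic, 1 M) above the separated molecules at ωB97M-V/def2-TZVP//B3LYP-D3(BJ)/def2-SVP in the gas phase. With the low modes after Grimme, the same saddle point stands at a barrier of 19.5 kcal/mol in free energy (low modes after Grimme, 1 M) above the separated molecules at ωB97M-V/def2-TZVP//B3LYP-D3(BJ)/def2-SVP in the gas phase.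

Now let us see where the step leads. The path ends with a reaction energy of -60.1 kcal/mol in electronic energy between the minima at the two ends of the path at ωB97M-V/def2-TZVP//B3LYP-D3(BJ)/def2-SVP in the gas phase. The step also has a reaction energy of -60.2 kcal/mol in electronic energy between the minima at the two ends of the path at B3LYP-D3(BJ)/def2-SVP in the gas phase. The separated molecules yield a reaction energy of -67.7 kcal/mol in electronic energy between the separate, relaxed molecules of the two sides at ωB97M-V/def2-TZVP//B3LYP-D3(BJ)/def2-SVP in the gas phase. The blind forecast of -55.0 kcal/mol for the reaction energy in electronic energy between the separate, relaxed molecules of the two sides at ωB97M-V/def2-TZVP//B3LYP-D3(BJ)/def2-SVP in the gas phase was 12.7 kcal/mol too high.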